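`C=C/[CH:9]=[CH:8]\[CH:2]=[CH:4]/[CH2:7]C(F)(F)F>>C=C[CH2:9]/[CH:8]=[CH:2]\[CH:4]=[CH:7]\C(F)(F)F`

`C=C/[CH:9]=[CH:8]\[CH:2]=[CH:4]/[CH2:7]c1cccc([N+](=O)[O-])c1>>C=C[CH2:9]/[CH:8]=[CH:2]\[CH:4]=[CH:7]\c1cccc([N+](=O)[O-])c1`

Each of the two reactions drawn here, read from left to right, is a [1,5]-sigmatropic hydrogen shift.

The two structures differ in the group on C7: a trifluoromethyl group in the trifluoromethyl member, a 3-nitrophenyl group in the 3-nitrophenyl member. The trifluoromethyl group is a single carbon bearing three fluorines. The 3-nitrophenyl group is a benzene ring joined to C7 through one ring carbon, with a nitro group two ring positions away from that carbon. Everything else in the two reactants is the same: a chain of seven carbons that starts with a vinyl end and runs through C9, C8, C2 and C4 to C7. Its three conjugated double bonds are the vinyl one, C8-C9 and C4-C2. C7 is a saturated carbon that carries H7, another hydrogen and the varied group.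

In both reactions, the H7-C7 bond breaks and the H7-C9 bond forms. C7-C4 and C2-C8 each rise to a double bond, while C4-C2 and C8-C9 each drop to a single bond. The varied group therefore stands directly on a reacting atom, the carbon that gives up H7. Each product has C9 as a saturated carbon that carries the former H7 and the vinyl group. C9 separates that vinyl group from a conjugated diene running through C8, C2, C4 and C7, and the varied group sits at the end of this diene, on C7. As drawn, the double bond at C2-C8 is cis and the one at C7-C4 is trans.

Both kinds of energy are computed on one set of geometries, optimised at B3LYP-D3(BJ)/def2-SVP, with the harmonic frequencies from there; either member's barrier starts from the reactant at its lowest located minimum; the level and the medium stay the same throughout: B3LYP-D3(BJ)/def2-SVP, in the gas phase; gaps of 1.0 kcal/mol or less are left uncalled; a free energy here means 298.15 K and an ideal gas at 1 atm for every molecule.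

In electronic energy the barrier is 40.3 kcal/mol for the trifluoromethyl member and 36.0 kcal/mol for the 3-nitrophenyl member; between the two lies a gap of 4.3 kcal/mol, the 3-nitrophenyl member being the lower.

For the trifluoromethyl member the barrier in free energy is 38.2 kcal/mol, for the 3-nitrophenyl member it is 34.7 kcal/mol, a gap of 3.5 kcal/mol with the 3-nitrophenyl member as the lower.

The barriers move by -2.1 kcal/mol for the trifluoromethyl member and by -1.3 kcal/mol for the 3-nitrophenyl member between electronic energy and free energy; taken as the 3-nitrophenyl member's barrier less the trifluoromethyl member's, the gap is -4.3 kcal/mol in electronic energy and -3.5 kcal/mol in free energy, a move of 0.8 kcal/mol.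

With 146 pairs of 105 reactions of this class counted, a single barrier moves by a median of 1.7 kcal/mol, the gap of a pair by a median of 0.3 kcal/mol, signs left aside; eight of ten gaps stay within 0.8 kcal/mol; of the 58 pairs whose gap is called in electronic energy, the order in free energy is the same in 53, the reverse in none and too close to call in 5; the count takes in this pair too.

With a further pair of the class in view, the gap in electronic energy stands for the gap in free energy, give or take 0.8 kcal/mol in eight cases of ten; a barrier by itself moves by 1.7 kcal/mol in the median, at least twice as far as a gap (0.3 kcal/mol); what is counted is what the change of the kind of energy does to a pair's gap, not the error of the harmonic treatment.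

For this pair the gap's move is 0.8 kcal/mol: within the 0.8 kcal/mol that covers eight cases of ten; the order of the two holds, with the 3-nitrophenyl member the lower in electronic energy as in free energy.

How often such an estimate holds was counted on some computed cases of the class; for further cases it may hold less often.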